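In `COC(=O)Oc1cc[c:4]([O:3]/[C:8](C)=[N:7]/C)cc1>>COC(=O)Oc1cc[c:4]([N:7](C)[C:8](C)=[O:3])cc1`, the bond to be made is C4-N7 and the bond to be broken is C4-O3. As drawn, from left to right, this step is a Chapman rearrangement. The reactant `C/[N:7]=[C:8](\C)[O:3][c:4]1ccc(OC(=O)OC)cc1` is an aryl imidate. Its benzene ring carries two oxygen substituents on opposite ring carbons. One of these oxygens is O3, which is bonded to the ring at C4 and, on its other side, to C8. The other oxygen belongs to a methyl carbonate group: it links the ring to a carbonyl carbon, and that carbon also bears a methoxy group. C8 carries a methyl group, a single bond to O3 and a double bond to N7. N7 bears one methyl group and has a bond to C8 as its one other link, with no bond to the ring. The product `COC(=O)Oc1cc[c:4]([N:7](C)[C:8](C)=[O:3])cc1` is an isomer of the reactant and an amide, in which the ring is attached through nitrogen at C4. N7 has three carbon partners there, all by single bonds: C4, C8 and its methyl group. O3-C8 rises to a double bond, and C8-N7 drops to a single bond. O3 is a carbonyl oxygen on the product side, with C8 as its one partner, and C8 also bears its methyl group. C4 passes from O3 to N7, both of which are attached to C8 in the reactant.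

Each reaction energy is taken between the reactant and the product, each at its lowest located minimum; the two levels differ in how the energy is computed, not in the structures: the geometries are those of B3LYP-D3(BJ)/def2-SVP; all energies are electronic energies in the gas phase. For this step the calculation gives a reaction energy of -17.3 kcal/mol at B3LYP/def2-SVP and of -19.2 kcal/mol at B3LYP-D3(BJ)/def2-SVP: the reaction energy shifts by -1.9 kcal/mol. For this class (151 counted steps), the shift has a median of -2.4 kcal/mol, eight of ten from -3.4 kcal/mol to -1.7 kcal/mol; among those counted, this step lies inside that span. For a further step of this class, the reaction energy at B3LYP-D3(BJ)/def2-SVP is estimated as the one at B3LYP/def2-SVP less 2.4 kcal/mol, give or take 1.0 kcal/mol, as far as that span reaches from the median; that margin is on the change of level alone. On this step: -17.3 kcal/mol less 2.4 kcal/mol gives -19.7 kcal/mol; at B3LYP-D3(BJ)/def2-SVP the calculation gives -19.2 kcal/mol; the two values lie 0.5 kcal/mol apart, inside the margin.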